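Start with the groups on the reacting atoms, and read them off the scheme: `O=[C:2]=[CH:6]Br.FC(F)(F)[CH:3]=[O:9]>>O=[C:2]1[C@H:6](Br)[C@H:3](C(F)(F)F)[O:9]1`. What do you see on the left? In `O=[C:2]=[CH:6]Br`, C2 carries two double bonds, one to its oxygen and one to C6, and C6 carries a bromine and a hydrogen. In `[O:9]=[CH:3]C(F)(F)F`, C3 carries a double bond to O9, a hydrogen and the trifluoromethyl group. So the bromine sits on a reacting carbon of one molecule, and the trifluoromethyl group sits on the reacting carbon of the other. No formal charge stands anywhere in the scheme.

And the right side? `O=[C:2]1[O:9][C@@H:3](C(F)(F)F)[C@H:6]1Br` is a lactone, a four-membered ring of three carbons and one oxygen. Now walk round that ring with the labels in hand. C2 keeps its doubly bonded oxygen outside the ring, and it is joined to C6 and O9. C6 bears the bromine and is joined to C3. C3 bears the trifluoromethyl group and is joined to O9. Every atom on the left stands on the right, and nothing leaves.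

Which bonds must change to get you from one side to the other? Two new bonds appear: C6-C3 forms, and C2-O9 forms. Of the drawn double bonds, two change: C6-C2 drops to a single bond, and C3-O9 drops to a single bond. The carbonyl at C2 stands drawn on both sides of the arrow, and the bromine and the trifluoromethyl group stay on their carbons. C6 and C3 each end up with four single bonds to four different neighbours, and the product as drawn fixes both stereocentres.

How high is the barrier to all this? No structure was relaxed in a solvent: each number there rests on single points at the gas-phase geometries and is set against the gas phase; energies are electronic, at B3LYP-D3(BJ)/def2-SVP, the barrier counted from the complex of the two partners; 0.5 kcal/mol or less counts as about the same. For this step the calculation arrives at a barrier of 17.8 kcal/mol in the gas phase. In acetonitrile the conductor-like model lowers the barrier by 0.1 kcal/mol and SMD lowers it by 0.3 kcal/mol: both count as about the same as in the gas phase. In toluene the conductor-like model leaves the barrier unchanged to the tenth of a kcal/mol and SMD lowers it by 0.3 kcal/mol: both count as about the same as in the gas phase. Acetonitrile and toluene leave the barrier about where the other does, 0.1 kcal/mol apart, both in the conductor-like model. Charges are IAO charges. The labelled atoms are C2 and C6 of `O=[C:2]=[CH:6]Br` and C3 and O9 of `[O:9]=[CH:3]C(F)(F)F`, and at them C6-C3 and C2-O9 form, C6-C2 drops to a single bond and C3-O9 drops to a single bond. The labelled atoms bear about as much charge, whatever its sign, at the transition state as at the reactant end of the path. Of every 100 steps computed alike whose labelled atoms bear about as much charge, signs aside, at the transition state, acetonitrile in the conductor-like model lowers the barrier in 54, leaves it about the same in 33 and raises it in 13: this step is one of the 33 with about the same barrier; in SMD acetonitrile leaves this step's barrier about the same.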